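`C[C:9](=O)[O:7][CH:1](O)O`

Two bonds have to be made or lost around the migrating hydrogen, and two around the bridging oxygen. C9-H1 forms and H1-C1 breaks; C9-O7 breaks, and C1-O7 rises to a double bond. The whole step is `C[C:9](=O)[O:7][CH:1](O)O>>C[CH:9]=O.O[C:1](O)=[O:7]`.

What does the starting molecule look like? In `C[C:9](=O)[O:7][CH:1](O)O` the oxygen O7 joins the acetyl carbon C9 to the carbon C1. That carbon C1 carries two hydroxyl groups and the hydrogen H1. The acetyl carbon C9 carries a methyl group and its own carbonyl oxygen.

What comes out? The hydrogen H1 ends on C9, which gives `CC=O`. The oxygen O7 stays with C1, which gives `O=C(O)O`.

Which atoms take part at the saddle point? They are C9, O7, C1 and H1. At the saddle point the reacting atoms form a ring of four atoms.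

Where do the geometries come from? The saddle point and the minima on both sides of it were optimised at B3LYP-D3(BJ)/def2-SVP in the gas phase. Every other level named below is a single point on those structures.

Two things remain open. How high is the barrier of this hydrogen transfer at the level of the geometries? How does the number differ when the other levels evaluate the same stationary points?

A convention comes before any energy: unless something else is named, an energy here is an electronic energy at B3LYP-D3(BJ)/def2-SVP in the gas phase, and a barrier is counted from the minimum at the reactant end of the path.

How high is the barrier at the level of the geometries? The optimised structures yield a barrier of 60.6 kcal/mol in electronic energy above the minimum at the reactant end of the path at B3LYP-D3(BJ)/def2-SVP in the gas phase.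

What do the single points say for the barrier? The second level has a barrier of 60.9 kcal/mol in electronic energy above the minimum at the reactant end of the path at B3LYP/def2-SVP//B3LYP-D3(BJ)/def2-SVP in the gas phase. The third evaluation finds a barrier of 64.1 kcal/mol in electronic energy above the minimum at the reactant end of the path at M06-2X/def2-TZVP//B3LYP-D3(BJ)/def2-SVP in the gas phase. From the fourth comes a barrier of 62.2 kcal/mol in electronic energy above the minimum at the reactant end of the path at ωB97M-V/def2-TZVP//B3LYP-D3(BJ)/def2-SVP in the gas phase.

Where do the products lie against the reactant? For the optimised minima the calculation gives a reaction energy in electronic energy between the minima at the two ends of the path at B3LYP-D3(BJ)/def2-SVP in the gas phase that comes to -5.0 kcal/mol. The second level has a reaction energy in electronic energy between the minima at the two ends of the path at B3LYP/def2-SVP//B3LYP-D3(BJ)/def2-SVP in the gas phase that comes to -6.0 kcal/mol. The third yields a reaction energy in electronic energy between the minima at the two ends of the path at M06-2X/def2-TZVP//B3LYP-D3(BJ)/def2-SVP in the gas phase that comes to -0.4 kcal/mol. The fourth leads to a reaction energy in electronic energy between the minima at the two ends of the path at ωB97M-V/def2-TZVP//B3LYP-D3(BJ)/def2-SVP in the gas phase that comes to -2.3 kcal/mol.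

What are the shifts of the barrier against the level of the geometries, in the same order? Going from B3LYP-D3(BJ)/def2-SVP to B3LYP/def2-SVP//B3LYP-D3(BJ)/def2-SVP, in electronic energy in the gas phase, moves the barrier, counted from the minimum at the reactant end of the path, by 0.3 kcal/mol, which counts as about the same. Going from B3LYP-D3(BJ)/def2-SVP to M06-2X/def2-TZVP//B3LYP-D3(BJ)/def2-SVP, in electronic energy in the gas phase, raises the barrier, counted from the minimum at the reactant end of the path, by 3.6 kcal/mol. Going from B3LYP-D3(BJ)/def2-SVP to ωB97M-V/def2-TZVP//B3LYP-D3(BJ)/def2-SVP, in electronic energy in the gas phase, raises the barrier, counted from the minimum at the reactant end of the path, by 1.6 kcal/mol.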